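`COC(=O)[C:7]#[N+:5][N-:4]C.O=C(C(F)(F)F)[CH:1]=[CH2:8]`

Let us begin with what stands on the board. C7 carries the ester group and is drawn with a triple bond to N5, which has a positive formal charge. N5 is bonded to N4, which has a negative formal charge and bears a methyl group. In the other partner, C1 carries a carbonyl group that in turn bears a trifluoromethyl group, and C1 is double-bonded to C8, the methylene end. The reaction as drawn is `COC(=O)[C:7]#[N+:5][N-:4]C.O=C(C(F)(F)F)[CH:1]=[CH2:8]>>COC(=O)[C:7]1=[N:5][N:4](C)[C@@H:1](C(=O)C(F)(F)F)[CH2:8]1`.

As drawn, from left to right, this step is a 1,3-dipolar cycloaddition of a nitrile imine to an alkene.

Reading the two sides against each other, two bonds form: C7-C8 and N4-C1. C8-C1 drops to a single bond. C7-N5 is drawn triple on the left and double on the right. C7 is now joined to C8 and N4 to C1, so a ring closes. That ring, as drawn in the product, has five members. The ester group stays on C7, the methyl group on N4, and the carbonyl group on C1.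

Now we walk the path from the reactant end, and two conventions go on the board for that walk. Unless the sentence names something else, read every energy as electronic energy at B3LYP-D3(BJ)/def2-SVP in the gas phase and every barrier as measured from the complex of the two partners, and by bond order is meant the Wiberg bond order in the IAO basis.

Where along the path does the transition state lie? The transition state is reached at 23% of the stretch of the path in which the bonds change. And what has happened to the two forming bonds there, on average? The two forming bonds have made 17% of their change in bond order at the transition state, on average: by that measure (under 40% early, over 60% late) it is early; where it lies on the way, in per cent of the stretch, is another measure. Now we read off C7-C8 and N4-C1 at the transition state. 23% into the stretch of the path in which the bonds change, the electronic energy at B3LYP-D3(BJ)/def2-SVP in the gas phase stands at 2.8 kcal/mol above the complex of the two partners; C7-C8 is 2.29 Å long (bond order 0.25), N4-C1 is 2.58 Å long (0.11).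

How high is this saddle point? The calculation gives a barrier of 2.8 kcal/mol in electronic energy above the complex of the two partners at B3LYP-D3(BJ)/def2-SVP in the gas phase. Right beside it stands a barrier of 5.2 kcal/mol in electronic energy above the complex of the two partners at ωB97M-V/def2-TZVP//B3LYP-D3(BJ)/def2-SVP in the gas phase.

Do C7-C8 and N4-C1 change together or one after the other? Along the path N4-C1 lags behind C7-C8. At which places in the stretch does each of them reach its midpoint? C7-C8 is half changed at 41% of the stretch of the path in which the bonds change, and N4-C1 is half changed at 65% of that stretch. The path has a single stage.

We turn once more to C7-C8 and N4-C1, on the far side of the saddle point. 74% into the stretch of the path in which the bonds change, the electronic energy at B3LYP-D3(BJ)/def2-SVP in the gas phase stands at 23.0 kcal/mol below the complex of the two partners; C7-C8 is 1.59 Å long (bond order 0.92), N4-C1 is 2.07 Å long (0.57). At 74% of that stretch the path is not yet at its end: the energy there lies 31.8 kcal/mol above the minimum at the product end of the path. In the calculation the step has a reaction energy of -54.8 kcal/mol in electronic energy between the minima at the two ends of the path at B3LYP-D3(BJ)/def2-SVP in the gas phase.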